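Two bonds form in `Cl[C:1](=[CH2:5])[CH:9]=[O:3].CCO[CH:6]=[CH2:4]>>CCO[C@H:6]1[O:3][CH:9]=[C:1](Cl)[CH2:5][CH2:4]1`: C5-C4 forms between the two methylene ends, and O3-C6 forms between the carbonyl oxygen of one molecule and the carbon of the other that carries the ethoxy group. No bond is lost outright.

The step drawn here, read from left to right, is a hetero-Diels-Alder reaction of a heterodiene with an alkene.

Now go through the starting materials, one molecule at a time. The heterodiene `[CH2:5]=[C:1](Cl)[CH:9]=[O:3]` is a small aldehyde with a chlorine on the carbon next to the carbonyl. Its reacting chain runs C5, C1, C9, O3. C5 is a methylene end, doubly bonded to C1. C1 carries the chlorine and is singly bonded to C9. C9 is the aldehyde carbon, with one hydrogen, and it is doubly bonded to O3. O3 bears nothing else, so the chain has a carbon at one end and an oxygen at the other.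

The alkene `[CH2:4]=[CH:6]OCC` is ethyl vinyl ether. C4 is its methylene end, with two hydrogens. C6 carries one hydrogen and the ethoxy oxygen, and the ethyl group stays untouched throughout.

The two new bonds are paid for by the three drawn double bonds. C5-C1 drops to a single bond. C9-O3 drops to a single bond. C4-C6 drops to a single bond. Between the old double bonds, C1-C9 rises to a double bond, and that is the one double bond left among the reacting atoms.

The product `CCO[C@@H:6]1[CH2:4][CH2:5][C:1](Cl)=[CH:9][O:3]1` is a six-membered ring of five carbons and one oxygen, and walking round it gives O3, C9, C1, C5, C4, C6 and back to O3. C9 keeps its hydrogen and C1 keeps its chlorine, so the chlorine now sits on the ring double bond. C5 and C4 are now two neighbouring methylene groups of the ring. C6 holds two oxygens, O3 of the ring and the ethoxy oxygen, along with its hydrogen, and it is a stereocentre as drawn.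

At the transition state the six reacting atoms form a ring, and its shape is endo.

Counted from the complex of the two partners, the energies are electronic, at B3LYP-D3(BJ)/def2-SVP in the gas phase; how far a bond has come is measured by the share made of its change in Wiberg bond order from end to end of the path. 13.0 kcal/mol is the barrier, -29.0 kcal/mol the reaction energy. At the saddle point C5-C4 measures 1.93 Å (bond order 0.53) and O3-C6 measures 2.61 Å (bond order 0.13). At the saddle point the two forming bonds have come 33% of their way on the mean; its class, 165 steps computed alike, has a median of 35%, with eight of ten from 28% to 42%: this step lies inside that span. Of these steps the half with a reaction energy of -29.0 kcal/mol or under has its saddle points at a median of 30%, the other half at 39%: in this class the bonds have come less far at the saddle points of the more downhill steps; this step is of the more downhill half. Over 87 classes computed alike the classes' saddle points lie at a median of 27% in the most downhill third of the classes, by their median reaction energies (-107.9 kcal/mol to -31.5 kcal/mol), of 39% in the middle third and of 51% in the third at the uphill end (-9.5 kcal/mol to +39.7 kcal/mol); this step's class, at -29.0 kcal/mol, stands in the middle third; for related steps textbooks know this direction, the more downhill the earlier the saddle point, as the Hammond postulate. In 63 of every 100 steps of this step's class the bond that stands in C5-C4's place is further along at the saddle point than the one in O3-C6's, in 0 the other way round; in 37 the two are level or no call can be made; in this step C5-C4 is the further along. Within 7 points of the median of this step's class: there lie eight of ten or more of its steps, and so much a next step of the class has to allow for; less far the more downhill that next step is.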